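The forecaster could see the structures, the bonds that change, the level of theory and the medium. It could see no number from the calculation.

What do the structures show? The reaction as drawn is `C[C:4](O)=[N+:9]=[N-:5].N=[C:6]=[CH2:2]>>[H]/N=[C:6]1\[N:5]=[N:9][C:4](C)(O)[CH2:2]1`. Partner A is `C[C:4](O)=[N+:9]=[N-:5]`, which bears C4, N5 and N9, and partner B is `[CH2:2]=[C:6]=N`, which bears C2 and C6. C4 carries a methyl group and a hydroxy group. C6 is the central carbon of partner B, bonded to nitrogen and to its methylene end, C2. Two bonds form, C6-N5 and C4-C2, and a five-membered ring closes from C4, N9, N5, C6 and C2. C2-C6 and C4-N9 each drop to a single bond. The nitrogen on C6 stays outside the ring as an imine.

How high should the climb be? The forecaster reasoned that the hydroxy group would make C4 strongly nucleophilic. It expected C4 to prefer the electrophilic central carbon C6. The forecaster judged the drawn pairing of C4 with C2 a mismatch because it thought C2 would be the more electron-rich end. It reasoned that neither frontier pairing would dominate cleanly. The forecaster concluded that this mismatch should raise the barrier. It expected the central carbon C6 to bend easily, and it reasoned that the reaction would stay accessible. The forecaster concluded with one figure for the barrier.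

What should the saddle point look like? The forecaster expected only moderate asynchrony, since no single pairing should dominate. It thought C6 should accept its new bond with the least geometric penalty. It expected C6-N5 to be somewhat more advanced and C4-C2 to trail slightly. It guessed a distance for each bond on that footing. It pictured partner B bent only in part and partner A just starting to lose linearity. The forecaster concluded that the transition state should sit centrally between the reactants and the cyclic product.

Now the height of the climb. Unless something else is named, an energy here is an electronic energy at ωB97M-V/def2-TZVP on geometries from B3LYP-D3(BJ)/def2-SVP in the gas phase, and a barrier is counted from the separated molecules. The climb can be split into the work of deforming each partner and the contact between the two. The 13.3 kcal/mol of electronic energy to distort partner A, the 6.3 kcal/mol of electronic energy to distort partner B and the electronic interaction energy of -12.6 kcal/mol between them add up to the barrier of 7.0 kcal/mol in electronic energy above the separated molecules at B3LYP-D3(BJ)/def2-SVP in the gas phase. For the height itself, the calculation arrives at an 11.1 kcal/mol barrier in electronic energy above the separated molecules at ωB97M-V/def2-TZVP//B3LYP-D3(BJ)/def2-SVP in the gas phase. The blind forecast of 20.0 kcal/mol for the barrier in electronic energy above the separated molecules at ωB97M-V/def2-TZVP//B3LYP-D3(BJ)/def2-SVP in the gas phase was 8.9 kcal/mol too high.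

Where do the two new bonds stand at the saddle point? This structure has a single imaginary frequency of 405i cm-1. The optimised geometry has C6-N5 measuring 2.37 Å at the transition state. The forecast of 2.15 Å for C6-N5 was 0.22 Å too short. The other forming bond shows C4-C2 measuring 2.36 Å. The forecast of 2.35 Å for C4-C2 was 0.01 Å too short, which counts as a hit. For scale, the ring closes with C6-N5 measuring 1.46 Å at the product end of the path and C4-C2 measuring 1.54 Å.

How far has the bonding changed by this point? By bond order is meant the Wiberg bond order in the IAO basis, by charge the IAO charge, at B3LYP-D3(BJ)/def2-SVP. The saddle point carries a bond order of 0.21 for C6-N5 at the transition state and a bond order of 0.25 for C4-C2. The remaining two changing bonds stand at a bond order of 1.59 for C2-C6 and a bond order of 1.23 for C4-N9. The two forming bonds have made 22% of their change in bond order on average. The blind forecast that the transition state would be central does not hold: the transition state is early.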